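`C[SiH:2](C)[CH2:7]/[CH:4]=[CH:8]/c1ccccc1>>C[SiH:2](C)[C@@H:8](c1ccccc1)[CH:4]=[CH2:7]`

`CC(C)C/[CH:8]=[CH:4]/[CH2:7][SiH:2](C)C>>CC(C)C[C@H:8]([CH:4]=[CH2:7])[SiH:2](C)C`

As drawn, from left to right, either reaction is a 1,3-silyl shift of an allylsilane.

Same in both reactants: a silicon atom, Si2, carries two methyl groups and one hydrogen and is bonded to the methylene carbon C7; C7 is bonded to C4, and C4 is double-bonded to C8. The bond changes are also shared. Si2-C8 forms and Si2-C7 breaks, in the same step, while C4-C8 drops to a single bond and C7-C4 rises to a double bond. The one group that differs is the one on C8. In the phenyl member, the reaction drawn first, C8 carries a phenyl ring, attached directly through a ring carbon. In the isobutyl member, the reaction drawn second, C8 carries an isobutyl group, attached through its methylene carbon. Either way the varied group sits directly on an atom that gains a bond, the carbon that receives Si2. Each product is again an allylsilane, now with a terminal vinyl group, C7 as its methylene end and C4 as its inner carbon. C8 is a stereocentre in both products, bearing hydrogen, the silyl group, the vinyl group and the varied group.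

Every barrier below is an electronic energy at B3LYP-D3(BJ)/def2-SVP; the zero of both barriers is the reactant at its lowest located minimum; which barrier is the lower is said only for gaps over 1.0 kcal/mol; one set of geometries, from the gas phase, serves both media.

For the phenyl member the barrier in the gas phase is 48.3 kcal/mol, for the isobutyl member it is 51.3 kcal/mol; the gap is 3.0 kcal/mol, and the lower barrier is the phenyl member's.

In a conductor-like polarizable continuum model of acetonitrile the barrier is 46.9 kcal/mol for the phenyl member and 50.7 kcal/mol for the isobutyl member; between the two lies a gap of 3.8 kcal/mol, the phenyl member being the lower.

The barriers move by -1.4 kcal/mol for the phenyl member and by -0.6 kcal/mol for the isobutyl member between the gas phase and the conductor-like model of acetonitrile; the gap between the two, counted as the isobutyl member's barrier less the phenyl member's, changes from +3.0 kcal/mol to +3.8 kcal/mol, by 0.8 kcal/mol.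

For the 245 pairs counted in this class, which 186 reactions make up, the median size of a barrier's move is 1.1 kcal/mol, that of a gap's move 0.3 kcal/mol; 0.9 kcal/mol or less is the move of eight gaps in ten; of the 158 pairs whose gap is called in the gas phase, the order in the conductor-like model of acetonitrile is the same in 152, the reverse in none and too close to call in 6; the count takes in this pair too.

For a further pair of this class, carry the gap over from the gas phase to the conductor-like model of acetonitrile unchanged and allow 0.9 kcal/mol, which covers eight cases of ten; the barriers themselves move at least twice as far: 1.1 kcal/mol in the median against 0.3 kcal/mol; how true the continuum model is lies outside these numbers.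

This pair's gap moves by 0.8 kcal/mol, within the allowance of 0.9 kcal/mol; the phenyl member has the lower barrier in the gas phase and in the conductor-like model of acetonitrile alike: the order holds.

How often such an estimate holds was counted on some computed cases of the class; for further cases it may hold less often.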